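In `C/[N:2]=[CH:6]/[CH:3]=[C:1](/c1ccc(F)cc1)[CH3:8]>>C[NH:2]/[CH:6]=[CH:3]\[C:1](c1ccc(F)cc1)=[CH2:8]`, the bond to make is H8-N2 and the bond to break is H8-C8. The step drawn here, read from left to right, is a [1,5] sigmatropic shift of hydrogen from a methyl group, cis to the imine carbon and facing the lone pair of nitrogen, to the nitrogen of a 1-azadiene, giving a dienamine. The reactant is an imine whose nitrogen N2 carries a methyl group and is double-bonded to C6. C6 bears one hydrogen and is joined by a single bond to C3, and C3, also bearing one hydrogen, is double-bonded to C1. C1 bears a para-fluorophenyl group and the methyl carbon C8, and H8 is one of the three hydrogens on C8. The chain N2, C6, C3, C1, C8 has five atoms, with H8 passing from one end of it to the other. In the product, N2 is an amine nitrogen bearing the former H8, its methyl group and C6. C6-N2 drops to a single bond, and C3-C6 rises to a double bond, drawn with N2 and C1 cis across it. C1-C3 drops to a single bond, and C8-C1 rises to a double bond. C8 is now a methylene end with two hydrogens. Gas phase, electronic energies, barriers from the reactant at its lowest located minimum; the geometries come from B3LYP-D3(BJ)/def2-SVP. 27.1 kcal/mol at B3LYP-D3(BJ)/def2-SVP, 31.2 kcal/mol at ωB97M-V/def2-TZVP: this step's barrier moves by +4.1 kcal/mol between the two. In its class 193 steps are computed alike, median move +4.1 kcal/mol; eight of ten of those steps lie between +3.4 kcal/mol and +4.7 kcal/mol: this step lies inside that span. The barrier at B3LYP-D3(BJ)/def2-SVP with the class's median added came within 0.7 kcal/mol of the barrier at ωB97M-V/def2-TZVP in eight of ten or more of these steps: allow for as much on a next step of the class. Left as they are, this step's two barriers are 4.1 kcal/mol apart; the sum comes to 31.2 kcal/mol with the median, 0.0 kcal/mol away: within the allowance. The 193 steps counted include this step.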